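The question: how high is the barrier of the step `C=C[C:1]#[N+:7][O-:9].COC[C:8]#[CH:6]>>C=C[c:1]1[n:7][o:9][c:8](COC)[cH:6]1`, and what does that height depend on? C1 of `C=C[C:1]#[N+:7][O-:9]` carries a vinyl group and is bonded to N7, which bears O9; N7 has the formal positive charge and O9 the formal negative charge. In `[CH:6]#[C:8]COC` the triple bond joins C6, which carries a hydrogen, to C8, which carries the methoxymethyl group. Two bonds form, C1-C6 and O9-C8, and the ring of the product holds five atoms: C1, N7, O9, C8 and C6. C1-N7 and C6-C8 are triple bonds on the left and ring bonds on the right.

The step drawn here, read from left to right, is a 1,3-dipolar cycloaddition of a nitrile oxide to an alkyne.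

The forecaster reasoned that the vinyl group on C1 should conjugate with the dipole and nudge the barrier up slightly. It thought the methoxymethyl group on C8 would do little electronically. The forecaster expected no penalty from C1 bonding to C6 and O9 bonding to C8. It reasoned that an alkyne should cost a bit more distortion than an alkene. For the overall step, the forecaster reasoned that two pi bonds would be traded for two sigma bonds, and that the aromatic product ring should add extra stabilization.

Now the numbers. Throughout, energies are given in electronic energy at ωB97M-V/def2-TZVP//B3LYP-D3(BJ)/def2-SVP in the gas phase and a barrier is counted from the separated molecules, unless something else is named. The calculation finds a barrier of 13.8 kcal/mol at ωB97M-V/def2-TZVP//B3LYP-D3(BJ)/def2-SVP in the gas phase, in electronic energy, above the separated molecules. The blind forecast of 13.0 kcal/mol for the barrier in electronic energy above the separated molecules at ωB97M-V/def2-TZVP//B3LYP-D3(BJ)/def2-SVP in the gas phase turned out 0.8 kcal/mol too low, which counts as a hit.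

The answer changes with the kind of energy. Zero-point energy is the vibrational energy that a molecule keeps even at absolute zero. With this term the climb comes to a barrier of 14.4 kcal/mol at ωB97M-V/def2-TZVP//B3LYP-D3(BJ)/def2-SVP in the gas phase, in electronic energy with zero-point energy, above the separated molecules. The barrier, counted from the separated molecules, moves by 0.6 kcal/mol when electronic energy with zero-point energy takes the place of electronic energy at B3LYP-D3(BJ)/def2-SVP in the gas phase: the two values count as about the same. Enthalpy is the next kind, with a barrier of 14.1 kcal/mol at ωB97M-V/def2-TZVP//B3LYP-D3(BJ)/def2-SVP in the gas phase, in enthalpy, above the separated molecules. Free energy places the saddle point at a barrier of 25.9 kcal/mol at ωB97M-V/def2-TZVP//B3LYP-D3(BJ)/def2-SVP in the gas phase, in free energy (harmonic, 1 atm), above the separated molecules. The barrier, counted from the separated molecules, rises by 12.1 kcal/mol when free energy (harmonic, 1 atm) takes the place of electronic energy at B3LYP-D3(BJ)/def2-SVP in the gas phase. Treating the low modes after Grimme yields a barrier of 26.9 kcal/mol at ωB97M-V/def2-TZVP//B3LYP-D3(BJ)/def2-SVP in the gas phase, in free energy (low modes after Grimme, 1 atm), above the separated molecules. The other standard state brings a barrier of 24.0 kcal/mol at ωB97M-V/def2-TZVP//B3LYP-D3(BJ)/def2-SVP in the gas phase, in free energy (harmonic, 1 M), above the separated molecules. The low-mode treatment at that same standard state yields a barrier of 25.0 kcal/mol at ωB97M-V/def2-TZVP//B3LYP-D3(BJ)/def2-SVP in the gas phase, in free energy (low modes after Grimme, 1 M), above the separated molecules.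

The starting point of the count is the remaining choice. The complex of the two partners is the minimum at the reactant end of the path. Counting from this complex yields a barrier of 17.1 kcal/mol at ωB97M-V/def2-TZVP//B3LYP-D3(BJ)/def2-SVP in the gas phase, in electronic energy, above the complex of the two partners. The same complex as zero brings a barrier of 20.2 kcal/mol at ωB97M-V/def2-TZVP//B3LYP-D3(BJ)/def2-SVP in the gas phase, in free energy (harmonic, 1 atm), above the complex of the two partners. With the low modes after Grimme, the climb from it stands at a barrier of 18.9 kcal/mol at ωB97M-V/def2-TZVP//B3LYP-D3(BJ)/def2-SVP in the gas phase, in free energy (low modes after Grimme, 1 atm), above the complex of the two partners.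

Last comes where the step leads. The path ends with a reaction energy of -81.5 kcal/mol at ωB97M-V/def2-TZVP//B3LYP-D3(BJ)/def2-SVP in the gas phase, in electronic energy, between the minima at the two ends of the path. The geometry method has a reaction energy of -76.7 kcal/mol at B3LYP-D3(BJ)/def2-SVP in the gas phase, in electronic energy, between the minima at the two ends of the path. The two sides show a reaction energy of -86.2 kcal/mol at ωB97M-V/def2-TZVP//B3LYP-D3(BJ)/def2-SVP in the gas phase, in electronic energy, between the separate, relaxed molecules of the two sides. The blind forecast of -65.0 kcal/mol for the reaction energy in electronic energy between the separate, relaxed molecules of the two sides at ωB97M-V/def2-TZVP//B3LYP-D3(BJ)/def2-SVP in the gas phase turned out 21.2 kcal/mol too high.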